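Which bonds change in the step `C[C:9]1(C)[C:8](=O)[CH:1]=[C:4]1C=O>>C[C:9](C)=[C:4](C=O)[CH:1]=[C:8]=O`, and what molecule does it give? Two methyl groups sit on C9, the carbonyl oxygen on C8, a formyl group on C4 and one hydrogen on C1. The step drawn here, read from left to right, is an electrocyclic ring opening of a cyclobutenone to a vinylketene. The reactant is a four-membered all-carbon ring, with C9, C8, C1 and C4 in that order and its carbon-carbon double bond between C1 and C4. The product is an open chain with C9 at one end and the ketene carbon C8 at the other. C8-C9 breaks, and it is the one bond that is gone; no bond is new between atoms that were apart. C8-C1 rises to a double bond, C4-C9 rises to a double bond, and C1-C4 drops to a single bond. In the product C8 has two double bonds, one to C1 and one to its oxygen. Each reaction energy is taken between the reactant and the product, each at its lowest located minimum; the geometries come from B3LYP-D3(BJ)/def2-SVP and stay the same at both levels; the energies are electronic, in the gas phase. At B3LYP-D3(BJ)/def2-SVP this step's reaction energy is -11.0 kcal/mol; at ωB97M-V/def2-TZVP it is -6.9 kcal/mol, a shift of +4.1 kcal/mol. In this class, with 919 steps counted, the shift has its median at +2.6 kcal/mol; +1.2 kcal/mol to +4.1 kcal/mol holds eight of ten; this step is among those counted and lies at the upper end of that span. For a further step of this class, add 2.6 kcal/mol to its reaction energy at B3LYP-D3(BJ)/def2-SVP to estimate the one at ωB97M-V/def2-TZVP, usually to within 1.5 kcal/mol, as far as that span reaches from the median; that margin is on the change of level alone. This step by the rule: -11.0 kcal/mol plus 2.6 kcal/mol comes to -8.4 kcal/mol, where ωB97M-V/def2-TZVP gives -6.9 kcal/mol, 1.5 kcal/mol away, inside the margin.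

How often such an estimate holds was counted on some computed cases of the class; for further cases it may hold less often.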